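A: Start from the drawing, `C=[C:1](O)[N:5](C)[C:8](=O)[OH:2]`. C1 is a vinylic carbon that carries a hydroxyl group, a terminal methylene partner and the nitrogen N5. N5 bears a methyl group and the carboxyl carbon C8. C8 has a carbonyl oxygen and the hydroxyl oxygen O2.

B: And the products?

A: `C[N:5]=[C:8]=O` and `C=[C:1](O)[OH:2]`. O2 moves across with its hydrogen: C1-O2 forms, N5-C1 breaks, C8-O2 breaks. C1, N5, C8 and O2 are the reacting atoms, and at the transition state they form a ring of four atoms.

B: What would somebody say who saw only the structures?

A: The forecaster reasoned that a four-centre shift of this kind should be costly, since the ring was thought to allow poor orbital overlap while the cumulated double bonds would have to build up in the same event. The forecaster judged C1 to be a weak target for O2. It reasoned, against that, that the departing fragment should leave readily and that O2 would stay nucleophilic enough to bond. Weighing these, it expected a barrier above that of polar additions but below that of a cycloreversion of unactivated partners.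

B: And the sequence?

A: The forecaster thought O2 would begin bonding to C1 while the link from nitrogen to C1 should give way only afterwards, since it pictured that link as held by the nitrogen lone pair. It expected a transition state midway along the bond changes. It also expected a single continuous passage, with no intermediate hidden in it.

B: Then conventions, please.

A: For the energies, unless something else is named, an energy here is an electronic energy at B3LYP-D3(BJ)/def2-SVP in the gas phase, and a barrier is counted from the minimum at the reactant end of the path. For the bonding, the bond orders are of Wiberg's kind, in the IAO basis and the charges are IAO charges.

B: Where is the top, and what does the four-atom ring look like there?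

A: Look at all three changing bonds at once: at 40% of the stretch of the path in which the bonds change the electronic energy at B3LYP-D3(BJ)/def2-SVP in the gas phase is 79.3 kcal/mol above the minimum at the reactant end of the path, with C1-O2 at 1.74 Å (bond order 0.50), N5-C1 at 1.94 Å (0.40), C8-O2 at 1.54 Å (0.68).

B: So how high is the climb in the end?

A: The path's own answer is a 79.3 kcal/mol barrier in electronic energy above the minimum at the reactant end of the path at B3LYP-D3(BJ)/def2-SVP in the gas phase. A single-point energy on the same geometries gives a 79.6 kcal/mol barrier in electronic energy above the minimum at the reactant end of the path at ωB97M-V/def2-TZVP//B3LYP-D3(BJ)/def2-SVP in the gas phase.

B: Against the estimate made from the structures alone?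

A: The blind forecast of 38.0 kcal/mol for the barrier in electronic energy above the minimum at the reactant end of the path at B3LYP-D3(BJ)/def2-SVP in the gas phase lies 41.3 kcal/mol under the calculated value.

B: What about the place of the saddle point among the bond changes?

A: On that question, the blind forecast that the transition state would be central holds: judged by how far the bond changes have come, the transition state is central.

B: Which of the two bonds at C1 goes ahead?

A: Turning to the sequence: the forecast that C1-O2 would change before N5-C1 along the path is one that the numbers lean against: at the transition state they put N5-C1 ahead, though not by enough on every measure for a firm call.

B: Is there one other thing the calculation does say about the bonds at the top?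

A: Yes, for the two bonds that break, at the transition state, C8-O2 is less advanced than N5-C1.

B: Does the path pause anywhere on the way across?

A: As to its shape, the blind forecast that the path would run in one stage holds: the path runs in one stage.

B: Then show me the product end. I want the distances from N5 to C1 and from C8 to O2, and the new bond at C1.

A: Near the close of the bond changes the two fragments stand like this: at 98% of the stretch of the path in which the bonds change the electronic energy at B3LYP-D3(BJ)/def2-SVP in the gas phase is 36.9 kcal/mol above the minimum at the reactant end of the path, with C1-O2 at 1.38 Å (bond order 1.00), N5-C1 at 2.50 Å (0.01), C8-O2 at 2.22 Å (0.08).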